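`C[C:5](C[C:2](O)(O)[C:1](=O)[OH:6])=[O:4]`

Two hydroxyl groups and the carboxylic acid carbon C1 sit on C2, and a methyl group and the ketone oxygen O4 sit on C5, in the step `C[C:5](C[C:2](O)(O)[C:1](=O)[OH:6])=[O:4]>>C[C:5]1([OH:4])C[C:2]1(O)O.O=[C:1]=[O:6]`. In this step, as in every member of its class, a carbon-carbon bond forms, a hydrogen-oxygen bond forms, a carbon-carbon bond breaks, a hydrogen-oxygen bond breaks, a carbon-oxygen single bond becomes a double bond and a carbon-oxygen double bond becomes a single bond; the members are steps that start from one molecule, all from two public data sets and recomputed here. The sorting looks at the changing bonds and at which of them share an atom, at nothing beyond in the molecule; the members hold up to 10 non-hydrogen atoms.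

The reactant is a single open chain of five carbons. It runs from the methyl group through the ketone carbon C5 and an unlabelled methylene group to the diol carbon C2, and it ends at the acid carbon C1. C1 bears a carbonyl oxygen and the hydroxyl oxygen O6, and O6 bears the hydrogen H6. O4 bears no hydrogen in the reactant. The methylene group stands between C2 and C5, and it is the one atom that separates these two carbons in the chain.

Across that methylene group, C2-C5 forms. C2-C1 breaks, and C1 departs with both of its oxygens. O6-H6 breaks and O4-H6 forms, which hands H6 from the acid oxygen to the ketone oxygen. C1-O6 rises to a double bond, and C5-O4 drops to a single bond. At the saddle point the reacting atoms C2, C1, O6, H6, O4 and C5 form a ring of six atoms.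

One molecule gives two. A three-membered carbon ring is what is new in the larger product. In that ring, C5 now bears a hydroxyl group made of O4 and the former H6, and C2 is bonded to C5 in place of C1. The smaller product is carbon dioxide.

Barriers from the minimum at the reactant end of the path, in electronic energy, in the gas phase, on geometries optimised at B3LYP-D3(BJ)/def2-SVP. +5.8 kcal/mol: by so much this step's barrier moves from B3LYP-D3(BJ)/def2-SVP, 53.4 kcal/mol, to ωB97M-V/def2-TZVP, 59.2 kcal/mol. Eight of ten of the 178 steps of its class computed alike show a move between +1.9 kcal/mol and +7.0 kcal/mol, with a median of +4.3 kcal/mol: this step lies inside that span. The barrier at ωB97M-V/def2-TZVP of a next step computed alike is estimated by its barrier at B3LYP-D3(BJ)/def2-SVP with the class's median added, give or take 2.7 kcal/mol: of the steps counted, eight of ten or more bear that out. Taken as it is, this step's barrier at B3LYP-D3(BJ)/def2-SVP misses the one at ωB97M-V/def2-TZVP by 5.8 kcal/mol; with the median added the sum reads 57.7 kcal/mol and misses by 1.5 kcal/mol: within the allowance. This step belongs to the 178 steps counted.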